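`C[C@@H:4]1[CH2:5][C:8](c2cccnc2)=[N:3]1`

C5-C4 has to break in `C[C@@H:4]1[CH2:5][C:8](c2cccnc2)=[N:3]1>>C/[CH:4]=[N:3]\[C:8](c1cccnc1)=[CH2:5]`, and that is the one bond on the list that breaks. C5-C8 rises to a double bond. N3-C4 rises to a double bond. C8-N3 drops to a single bond. Every other change on the list is a shift of bond order between atoms that are already neighbours.

The step drawn here, read from left to right, is a four-electron ring opening of a 1-azetine.

Writing out the starting structure, so that I can redraw it later from these notes alone. The reactant is `C[C@@H:4]1[CH2:5][C:8](c2cccnc2)=[N:3]1`. It holds a four-membered ring. Going round that ring: C4 carries the methyl group and one hydrogen, C5 is the ring methylene, C8 carries the pyridine ring, and N3 is bonded to both C8 and C4. The double bond of the ring is drawn between C8 and N3, and C4 is drawn as a stereocentre.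

The other end is `C=C(/N=C\C)c1cccnc1`, with labels `C/[CH:4]=[N:3]\[C:8](c1cccnc1)=[CH2:5]`. This is an open chain, and the ring is gone. C4 keeps its methyl group and is double-bonded to N3. N3 is single-bonded to C8. C8 keeps the pyridine ring and is double-bonded to C5, which is now a terminal methylene. Read in order, the chain runs C4, N3, C8, C5, with two double bonds joined through the single bond between N3 and C8. C4 is a double-bond carbon here, so the stereocentre of the reactant has no counterpart in this structure.

What is open, then? How high is the pass between these two structures? Where along the path does the transition state lie, and what does the breaking bond look like there? Does the path run through a single stage or through several? And how far above the product end does the last point I note stand?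

Conventions, for later me: barriers are counted from the minimum at the reactant end of the path; unless something else is named they are given in electronic energy, in the gas phase, at B3LYP-D3(BJ)/def2-SVP. Likewise, the charges are IAO charges and the bond orders are of Wiberg's kind, in the IAO basis.

Where does the transition state lie? The transition state lies at 45% of the stretch of the path in which the bonds change. Judged by how far the bond changes have come, the transition state is central.

The bond to look at there is C5-C4, the one that breaks. 45% into the stretch of the path in which the bonds change, the electronic energy at B3LYP-D3(BJ)/def2-SVP in the gas phase stands at 38.2 kcal/mol above the minimum at the reactant end of the path; C5-C4 is 2.16 Å long (bond order 0.54).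

How high is the pass, counted as a barrier? The calculation has a 38.2 kcal/mol barrier in electronic energy above the minimum at the reactant end of the path at B3LYP-D3(BJ)/def2-SVP in the gas phase. Beside it stands a 41.7 kcal/mol barrier in electronic energy above the minimum at the reactant end of the path at ωB97M-V/def2-TZVP//B3LYP-D3(BJ)/def2-SVP in the gas phase.

How far along does the change in C5-C4 reach its midpoint? C5-C4 reaches half of its change at 47% of the stretch of the path in which the bonds change.

And the shape of the whole climb and descent? The path runs in one stage.

Next stop on the path: the same two atoms, C4 and C5, which are the pair to keep an eye on at the far side of the pass. 97% into the stretch of the path in which the bonds change, the electronic energy at B3LYP-D3(BJ)/def2-SVP in the gas phase stands at 14.1 kcal/mol above the minimum at the reactant end of the path; C5-C4 is 2.59 Å long (bond order 0.10).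

The point at 97% of that stretch is not the path's end: its energy stands 16.8 kcal/mol above the minimum at the product end of the path. The step as a whole comes to a -2.7 kcal/mol reaction energy in electronic energy between the minima at the two ends of the path at B3LYP-D3(BJ)/def2-SVP in the gas phase.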